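I look at what is drawn: `Clc1cccc([C:5]#[N+:6][O-:1])c1.CCO[C:8]#[CH:4]>>CCO[c:8]1[o:1][n:6][c:5](-c2cccc(Cl)c2)[cH:4]1`. C5 carries the chlorophenyl ring and is triple-bonded to N6. N6 bears the formal positive charge, and O1 next to it bears the formal negative one. On the other partner, C8 carries the ethoxy group, and C4 carries a hydrogen. C4 and C8 share a triple bond. Two bonds must form: C5-C4 and O1-C8. The product ring has five atoms: O1, N6, C5, C4 and C8.

As drawn, from left to right, this step is a 1,3-dipolar cycloaddition of a nitrile oxide to an alkyne.

How high should the climb be? The forecaster reasoned that the ethoxy group would push electron density onto C4. It reasoned that the chlorophenyl group would leave C5 electron-poor. The forecaster expected that pairing to lower the barrier against an unactivated alkyne. It thought the cost would lie in bending the two linear partners. And the energy of the whole step? The forecaster reasoned that two pi bonds would be traded for two sigma bonds, and it expected a strongly negative reaction energy.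

Now I need numbers, and I fix the terms: the level is ωB97M-V/def2-TZVP//B3LYP-D3(BJ)/def2-SVP in the gas phase, the energies are given in electronic energy and a barrier is counted from the separated molecules, unless something else is named. The calculation gives a barrier of 13.1 kcal/mol in electronic energy above the separated molecules at ωB97M-V/def2-TZVP//B3LYP-D3(BJ)/def2-SVP in the gas phase. The blind forecast of 9.0 kcal/mol for the barrier in electronic energy above the separated molecules at ωB97M-V/def2-TZVP//B3LYP-D3(BJ)/def2-SVP in the gas phase turned out 4.1 kcal/mol too low.

Next I ask where the count starts. The two partners can also start from their complex, and from that zero I get a barrier of 18.4 kcal/mol in electronic energy above the complex of the two partners at ωB97M-V/def2-TZVP//B3LYP-D3(BJ)/def2-SVP in the gas phase. I now look at both zeros at the level of the geometry itself. Counted from the complex of the two partners the barrier in electronic energy at B3LYP-D3(BJ)/def2-SVP in the gas phase is 7.2 kcal/mol higher than counted from the separated molecules. The depth of the complex is no sharp number here: in a double-zeta basis close partners borrow each other's basis functions, and that lowers both the complex and the transition state by a few kcal/mol against the separated molecules.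

Now I keep the geometries and change the method. Side by side, the barrier in electronic energy above the separated molecules in the gas phase, always with the saddle point and the minima on both sides as optimised at B3LYP-D3(BJ)/def2-SVP, comes to 7.2 kcal/mol at B3LYP-D3(BJ)/def2-SVP, 11.1 kcal/mol at B3LYP/6-31G(d), 10.0 kcal/mol at PBE0-D3(BJ)/def2-TZVP and 13.1 kcal/mol at ωB97M-V/def2-TZVP. I take each shift in turn. First, going from B3LYP-D3(BJ)/def2-SVP to B3LYP/6-31G(d)//B3LYP-D3(BJ)/def2-SVP, in electronic energy in the gas phase, raises the barrier, counted from the separated molecules, by 3.9 kcal/mol. Then, going from B3LYP-D3(BJ)/def2-SVP to PBE0-D3(BJ)/def2-TZVP//B3LYP-D3(BJ)/def2-SVP, in electronic energy in the gas phase, raises the barrier, counted from the separated molecules, by 2.8 kcal/mol.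

Solvent comes last. I begin with the polar one. Going from the gas phase to a conductor-like polarizable continuum model of acetonitrile at B3LYP-D3(BJ)/def2-SVP, in electronic energy, raises the barrier, counted from the separated molecules, by 2.9 kcal/mol. Next, going from the gas phase to the SMD (solvation model based on density) continuum model of acetonitrile at B3LYP-D3(BJ)/def2-SVP, in electronic energy, raises the barrier, counted from the separated molecules, by 2.7 kcal/mol. I turn to the other solvent. Going from the gas phase to a conductor-like polarizable continuum model of toluene at B3LYP-D3(BJ)/def2-SVP, in electronic energy, raises the barrier, counted from the separated molecules, by 1.6 kcal/mol. Then, going from the gas phase to the SMD (solvation model based on density) continuum model of toluene at B3LYP-D3(BJ)/def2-SVP, in electronic energy, raises the barrier, counted from the separated molecules, by 1.9 kcal/mol.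

Where does the step lead? The calculation finds a reaction energy that comes to -95.0 kcal/mol in electronic energy between the separate, relaxed molecules of the two sides at ωB97M-V/def2-TZVP//B3LYP-D3(BJ)/def2-SVP in the gas phase. The blind forecast of -80.0 kcal/mol for the reaction energy in electronic energy between the separate, relaxed molecules of the two sides at ωB97M-V/def2-TZVP//B3LYP-D3(BJ)/def2-SVP in the gas phase turned out 15.0 kcal/mol too high. The path itself has a reaction energy that comes to -89.7 kcal/mol in electronic energy between the minima at the two ends of the path at ωB97M-V/def2-TZVP//B3LYP-D3(BJ)/def2-SVP in the gas phase. I also note a reaction energy that comes to -83.5 kcal/mol in electronic energy between the minima at the two ends of the path at B3LYP-D3(BJ)/def2-SVP in the gas phase.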